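`COC(=O)CC1(C)C[C:9](=[O+:3][O-:6])C1`

The bond to be made and the bond that changes its order lie among the labelled atoms C9, O3 and O6 of `COC(=O)CC1(C)C[C:9](=[O+:3][O-:6])C1>>COC(=O)CC1(C)C[C:9]2(C1)[O:3][O:6]2`. The step drawn here, read from left to right, is a closure of a carbonyl oxide to a dioxirane. On the left stands one molecule, a carbonyl oxide built on a four-membered ring of carbon atoms. C9 is the ring carbon that carries the chain of two oxygen atoms: it is double-bonded to O3, and O3 is singly bonded to the terminal atom O6. O3 bears the formal positive charge and O6 the formal negative charge. The carbon neighbours of C9 are two ring methylene groups, and C9 carries no hydrogen. Across the ring from C9 stands a carbon with a methyl group and a methylene group bearing the methyl ester. On the right stands one molecule, a dioxirane, with a three-membered ring of one carbon and two oxygen atoms. The new bond is C9-O6, and C9-O3 drops to a single bond. No bond breaks in the drawing. O3 and O6 carry no formal charge on the product side, and each has two single bonds. C9 has four single bonds there and belongs to both rings of the product, which meet at this one atom. All energies are electronic energies in the gas phase; each reaction energy is taken between the reactant and the product, each at its lowest located minimum; the geometries come from B3LYP-D3(BJ)/def2-SVP and stay the same at both levels. The reaction energy of this step is -19.6 kcal/mol at B3LYP-D3(BJ)/def2-SVP, -24.6 kcal/mol at ωB97M-V/def2-TZVP: the reaction energy shifts by -5.0 kcal/mol. For this class (32 counted steps), the shift has its median at -4.6 kcal/mol; -5.9 kcal/mol to -3.8 kcal/mol holds eight of ten; this step, not one of those counted, lies inside that span. Given a further step of the class, the reaction energy at ωB97M-V/def2-TZVP is estimated as the one at B3LYP-D3(BJ)/def2-SVP less 4.6 kcal/mol, usually to within 1.3 kcal/mol, as far as that span reaches from the median; such a margin covers the move from one level to the other and says nothing of the error left at the second. For this step the rule yields -19.6 kcal/mol less 4.6 kcal/mol, that is -24.2 kcal/mol; the value computed at ωB97M-V/def2-TZVP is -24.6 kcal/mol, a gap of 0.4 kcal/mol, inside the margin; the rule aside, 5.0 kcal/mol separates the value at B3LYP-D3(BJ)/def2-SVP from the value at ωB97M-V/def2-TZVP.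

How often such an estimate holds was counted on some computed cases of the class; for further cases it may hold less often.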